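Let me look at what sits on the reacting atoms. The azide is `COC(=O)[N:8]=[N+:9]=[N-:1]`: N8 carries the ester group, N9 is the middle nitrogen, and N1 is the bare terminal nitrogen. The alkyne is `CC(C)[C:7]#[C:2]C`: C7 carries an isopropyl group and C2 carries a methyl group. Neither alkyne carbon has a hydrogen. The two ends of the triple bond differ in that one group and nothing else.

I commit to the bonds. Two bonds form, each from an outer nitrogen to an alkyne carbon. N9 takes no new bond. The product ring has five atoms, three nitrogens and two carbons.

That gives a fork with two orientations. Path 1 is `COC(=O)[N:8]=[N+:9]=[N-:1].CC(C)[C:7]#[C:2]C>>COC(=O)[n:8]1[n:9][n:1][c:7](C(C)C)[c:2]1C`. There N8-C2 forms and N1-C7 forms. Its product is `COC(=O)n1nnc(C(C)C)c1C`, with the methyl group on the ring carbon next to the nitrogen that bears the ester group. Path 2 is `COC(=O)[N:8]=[N+:9]=[N-:1].CC(C)[C:7]#[C:2]C>>COC(=O)[n:8]1[n:9][n:1][c:2](C)[c:7]1C(C)C`. There N8-C7 forms and N1-C2 forms. Its product is `COC(=O)n1nnc(C)c1C(C)C`, with the isopropyl group on the ring carbon next to that same nitrogen.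

Which orientation should have the lower barrier? The forecaster reasoned that methyl and isopropyl were weak donors of similar strength. It reasoned that polarization of the alkyne would offer little choice between the orientations. The forecaster expected that N1 would prefer C7 by a small electronic margin. It thought that C7 would carry positive character slightly better. The forecaster judged that the ester group on N8 would be the decisive factor. It reasoned that this group would lie near the substituent on the carbon attacked by N8. On path 2 that substituent would be the branched isopropyl group, and the forecaster expected that to raise the barrier. On path 1 it would be the methyl group, and the forecaster expected little trouble there. The forecaster expected that path 1 would have the lower barrier.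

What follows is electronic energy at ωB97M-V/def2-TZVP on geometries from B3LYP-D3(BJ)/def2-SVP in the gas phase, with each barrier counted from the separated molecules, wherever nothing else is named. The blind forecast that path 1 would have the lower barrier does not hold: the barrier in electronic energy above the separated molecules at ωB97M-V/def2-TZVP//B3LYP-D3(BJ)/def2-SVP in the gas phase on path 2, 20.2 kcal/mol, and that on path 1, 20.6 kcal/mol, are about the same.

Now I follow each path to its saddle point. On path 1 the reacting atoms form a ring of five atoms at the transition state. N1-C7 at the transition state of path 1, 2.13 Å, is shorter than N8-C2, 2.30 Å. I turn to path 2. N1-C2 at the transition state of path 2, 2.13 Å, is shorter than N8-C7, 2.29 Å.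

Next I ask about the bonds themselves. The bond orders are of Wiberg's kind, in the IAO basis, at B3LYP-D3(BJ)/def2-SVP. N8-C2 has made 18% of its change in bond order at the transition state of path 1, and N1-C7 has made 24% of its change in bond order. N8-C7 has made 19% of its change in bond order at the transition state of path 2, and N1-C2 has made 24% of its change in bond order. The transition state is early in both paths.

Now I set the two barriers side by side. The barrier in electronic energy above the separated molecules at ωB97M-V/def2-TZVP//B3LYP-D3(BJ)/def2-SVP in the gas phase of path 1 and that of path 2 lie 0.4 kcal/mol apart, which counts as about the same. Path 2 and path 1 lie too close to name a winner.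

I also check the pair at the geometry's own level. The barrier in electronic energy above the separated molecules at B3LYP-D3(BJ)/def2-SVP in the gas phase on path 2, 13.4 kcal/mol, and that on path 1, 13.7 kcal/mol, are about the same.

Last I compare the two products. The reaction energy in electronic energy between the separate, relaxed molecules of the two sides at ωB97M-V/def2-TZVP//B3LYP-D3(BJ)/def2-SVP in the gas phase on path 1, -66.5 kcal/mol, is lower than that on path 2, -64.5 kcal/mol.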